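The ring in which the bonds change has six atoms, and the step as drawn is `C1CO[B:8]([CH2:2][C:4]#[CH:3])O1.c1coc([CH:9]=[O:1])n1>>c1coc([C@H:9]([CH:3]=[C:4]=[CH2:2])[O:1][B:8]2OCCO2)n1`. Going round it, I pass C3, C4, C2, B8, O1 and C9, and then I am back at C3. B8 belongs to a five-membered ring with two oxygens and carries C2, the methylene end of the chain. C9 is the aldehyde carbon, attached to a five-membered ring holding one oxygen and one nitrogen. Reading the two sides against each other: C3-C9 forms, B8-O1 forms and C2-B8 breaks. C4-C2 rises to a double bond, O1-C9 drops to a single bond, and the triple bond C3-C4 drops to a double bond. As drawn, from left to right, this step is a propargylboration of an aldehyde, in which the far end of the triple bond takes the carbonyl carbon over a ring of six.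

Note for later: what do I mean when I write "the barrier" of this step? Which kind of energy, and counted from where?

Energies are given in electronic energy at ωB97M-V/def2-TZVP//B3LYP-D3(BJ)/def2-SVP in the gas phase and a barrier is counted from the separated molecules, unless something else is named. On that footing the calculation gives an 11.0 kcal/mol barrier in electronic energy above the separated molecules at ωB97M-V/def2-TZVP//B3LYP-D3(BJ)/def2-SVP in the gas phase. Now I go through the kinds of energy one at a time. Zero-point energy comes in and the figure reads as an 11.8 kcal/mol barrier in electronic energy with zero-point energy above the separated molecules at ωB97M-V/def2-TZVP//B3LYP-D3(BJ)/def2-SVP in the gas phase. Enthalpy is the next kind, with a 10.8 kcal/mol barrier in enthalpy above the separated molecules at ωB97M-V/def2-TZVP//B3LYP-D3(BJ)/def2-SVP in the gas phase. Free energy comes after that, and the barrier, counted from the separated molecules, rises by 16.2 kcal/mol when free energy (harmonic, 1 atm) takes the place of electronic energy at B3LYP-D3(BJ)/def2-SVP in the gas phase. The figure itself is a 27.2 kcal/mol barrier in free energy (harmonic, 1 atm) above the separated molecules at ωB97M-V/def2-TZVP//B3LYP-D3(BJ)/def2-SVP in the gas phase.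

The low modes are the next thing to settle. The treatment after Grimme places each vibration's entropy between that of a harmonic oscillator and that of a free rotor, the softer the vibration the closer to the rotor, and it keeps zero-point energy and enthalpy harmonic. With that treatment the calculation has a 26.9 kcal/mol barrier in free energy (low modes after Grimme, 1 atm) above the separated molecules at ωB97M-V/def2-TZVP//B3LYP-D3(BJ)/def2-SVP in the gas phase.

The standard state is the last setting on this list. Changing it in the harmonic count gives a 25.3 kcal/mol barrier in free energy (harmonic, 1 M) above the separated molecules at ωB97M-V/def2-TZVP//B3LYP-D3(BJ)/def2-SVP in the gas phase. The same change in the Grimme count gives a 25.0 kcal/mol barrier in free energy (low modes after Grimme, 1 M) above the separated molecules at ωB97M-V/def2-TZVP//B3LYP-D3(BJ)/def2-SVP in the gas phase.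

So far every count has started from the separated molecules. The two partners also form a complex, and that minimum stands at the reactant end of the path. How far apart do the two zeros lie? Counted from the complex of the two partners the barrier in electronic energy at B3LYP-D3(BJ)/def2-SVP in the gas phase is 11.1 kcal/mol higher than counted from the separated molecules. Keep basis-set superposition in mind: with a double-zeta basis, partners that sit close use each other's basis functions, so the complex and the saddle point both come out a few kcal/mol too low relative to the separated molecules.

The calculation also has a 19.0 kcal/mol barrier in electronic energy above the complex of the two partners at ωB97M-V/def2-TZVP//B3LYP-D3(BJ)/def2-SVP in the gas phase. For the Grimme count the same zero gives a 21.0 kcal/mol barrier in free energy (low modes after Grimme, 1 atm) above the complex of the two partners at ωB97M-V/def2-TZVP//B3LYP-D3(BJ)/def2-SVP in the gas phase.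

Where does the step lead? The step shows a -33.0 kcal/mol reaction energy in electronic energy between the minima at the two ends of the path at B3LYP-D3(BJ)/def2-SVP in the gas phase. It also shows a -33.3 kcal/mol reaction energy in electronic energy between the minima at the two ends of the path at ωB97M-V/def2-TZVP//B3LYP-D3(BJ)/def2-SVP in the gas phase.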